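Here is the problem as it is set. Two molecules exchange groups: `[H]/N=[CH:7]/C.C=[C:4](C)[NH2:6]>>C=[CH:4]C.[H]/N=[C:7](/C)[NH2:6]`. How high is the barrier, and which of C4-H7 and C4-N6 is further along at the transition state? Give the answer in this convention.

The RGD1 data set reports no path followed from this saddle point at a DFT level; it assigned the saddle point to this reaction with a trained classifier. The saddle point and the energies are the set's: electronic energies at B3LYP-D3/TZVP in the gas phase, each side as the set optimised it, each molecule on its own. Ours, at B3LYP-D3(BJ)/def2-SVP on the set's geometries, are the bond orders (Wiberg, IAO basis) and the IAO charges.

Now the solution, and you begin with the drawn structures. In the reactants H7 sits on C7, the carbon of the imine `[H]/N=[CH:7]/C`, and N6 sits on C4 of `C=[C:4](C)[NH2:6]`. In the products the former H7 is on C4, giving `C=[CH:4]C`, and N6 is on C7, giving `[H]/N=[C:7](/C)[NH2:6]`. So C4-H7 forms and N6-C7 forms, while C7-H7 breaks and C4-N6 breaks. What kind of transition state does that make? The four reacting atoms form a ring of four.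

What would you say without a computer? The forecaster reasoned that a four-centre exchange gives the electrons a poor flow and disturbs both pi systems at once. It expected a high barrier, though one below the cost of simply breaking a carbon-nitrogen bond. The forecaster pictured H7 bridging the two carbons, with its old bond to C7 expected to be stretched only in part. It thought that the new bond from N6 to C7 should still be long at that point.

How high is the climb? The calculation gives a barrier above the separate reactants that comes to 78.8 kcal/mol. On the barrier: the blind forecast of 45.0 kcal/mol for the barrier was 33.8 kcal/mol too low. For the two sides the calculation gives a reaction energy of -8.4 kcal/mol. The way back has a reverse barrier of 87.2 kcal/mol above the separate products.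

Where do the four atoms stand? The saddle point shows lengths of 1.37 Å for C4-H7 and 1.63 Å for N6-C7 and 1.56 Å for C7-H7 and 1.51 Å for C4-N6 at the transition state. On the nitrogen's new bond: the forecast of 1.95 Å for N6-C7 was 0.32 Å too long. On the hydrogen's old bond: the forecast of 1.36 Å for C7-H7 was 0.20 Å too short.

How far has each bond at C4 come? In shares of bond order, C4-H7 has made 51% of its change in bond order, and C4-N6 has made 23% of its change in bond order. At the transition state, C4-H7 is further along than C4-N6.

Answer: a barrier of 78.8 kcal/mol above the separate reactants at B3LYP-D3/TZVP; C4-H7 further along than C4-N6 at the transition state.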